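Student: Which atoms change their bonds when this vinyldiazo compound closes to a ring, and what sits on them?

Tutor: Begin with the groups on the drawing, `C[C:4](=[CH2:5])[C:3](C1CCCC1)=[N+:1]=[N-:9]>>C[C:4]1=[C:3](C2CCCC2)[N:1]=[N:9][CH2:5]1`: C3 carries a cyclopentyl group and C4 carries a methyl group. The step drawn here, read from left to right, is a 1,5-electrocyclisation of a vinyldiazo compound to a 3H-pyrazole.

On the left stands the diazo compound. C3 is the diazo carbon, bonded to N1, and N1 is bonded to the terminal nitrogen N9; as drawn, N1 bears a formal positive charge and N9 a formal negative one. C3 is also singly bonded to C4, and C4 is double-bonded to C5, a methylene end with two hydrogens. On the right stands a neutral molecule with a five-membered ring that holds two neighbouring nitrogens and three carbons. The one new bond is C5-N9, which closes that ring by joining the methylene end to the terminal nitrogen, and no bond breaks. C5-C4 drops to a single bond, C4-C3 rises to a double bond, and C3-N1 drops to a single bond.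

Both levels are run on one set of geometries, from B3LYP-D3(BJ)/def2-SVP; all energies are electronic energies in the gas phase; each reaction energy is taken between the reactant and the product, each at its lowest located minimum. This step's reaction energy is -12.1 kcal/mol at M06-2X/def2-TZVP and -16.3 kcal/mol at ωB97M-V/def2-TZVP, a shift of -4.2 kcal/mol. In this class, with 99 steps counted, the median shift is -3.8 kcal/mol, with eight of ten between -4.5 kcal/mol and -3.5 kcal/mol; among those counted, this step lies inside that span. As to a further step of the class, the reaction energy at ωB97M-V/def2-TZVP is estimated as the one at M06-2X/def2-TZVP less 3.8 kcal/mol, allowing 0.7 kcal/mol (how far that span reaches from its median); what the margin covers is the shift's spread among the counted steps, not the error of either level. For this step the rule yields -12.1 kcal/mol less 3.8 kcal/mol, that is -15.9 kcal/mol, against -16.3 kcal/mol at ωB97M-V/def2-TZVP, a gap of 0.4 kcal/mol, inside the margin; the rule aside, 4.2 kcal/mol separates the value at M06-2X/def2-TZVP from the value at ωB97M-V/def2-TZVP.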